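`COc1ccccc1[C+]([CH:3]=[CH2:8])[CH:9]=[CH2:1]>>COc1ccccc1C1=[CH:9][CH2:1][CH2:8][CH+:3]1`

`c1cc([C+]([CH:3]=[CH2:8])[CH:9]=[CH2:1])co1>>c1cc(C2=[CH:9][CH2:1][CH2:8][CH+:3]2)co1`

Read from left to right, both reactions drawn here are of one class: each is a 4 pi electrocyclic ring closure of a pentadienyl cation.

The 2-methoxyphenyl member and the 3-furyl member share one reacting skeleton: a central cationic carbon, unlabelled in the drawing, carries two vinyl arms, one made of C3 and C8, the other of C9 and C1. C3 and C9 are bonded to the central carbon, and C8 and C1 are the terminal methylene carbons. In both reactions C8-C1 forms between these two ends. C8-C3 drops to a single bond, and C9-C1 drops to a single bond. The one group that is changed is the aryl substituent on the central carbon. In the 2-methoxyphenyl member it is a benzene ring with a methoxy group on the ring carbon next to the point of attachment. In the 3-furyl member it is a furan ring, attached through a ring carbon one atom removed from the ring oxygen. This group sits next to C3 and C9, and the central carbon stands two bonds from each end of the new bond. Each product is a cyclopentenyl cation whose five-membered carbon ring contains the central carbon, C9, C1, C8 and C3. The drawn double bond joins the central carbon to C9, the formal positive charge stands on C3, and the aryl group stays on the central carbon.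

Each structure is the one optimised in the gas phase, and the solvent model is laid on it by a single point; for either member a barrier is the height above the reactant at its lowest located minimum; every barrier below is an electronic energy at B3LYP-D3(BJ)/def2-SVP; a gap is called only where it is larger than 1.0 kcal/mol. For the 2-methoxyphenyl member the barrier in the gas phase is 14.2 kcal/mol, for the 3-furyl member it is 16.1 kcal/mol: the two lie 1.9 kcal/mol apart, and the 2-methoxyphenyl member has the lower barrier. In a conductor-like polarizable continuum model of toluene the calculation gives 12.4 kcal/mol for the 2-methoxyphenyl member and 14.2 kcal/mol for the 3-furyl member: the 2-methoxyphenyl member has the lower one, by 1.8 kcal/mol. From the gas phase to the conductor-like model of toluene the 2-methoxyphenyl member's barrier moves by -1.8 kcal/mol and the 3-furyl member's by -1.9 kcal/mol; the gap between the two, counted as the 3-furyl member's barrier less the 2-methoxyphenyl member's, changes from +1.9 kcal/mol to +1.8 kcal/mol, by 0.1 kcal/mol. Among 44 counted pairs that 31 reactions of the class form, a single barrier moves by a median of 1.4 kcal/mol, the gap of a pair by a median of 0.7 kcal/mol, signs left aside; eight of ten gaps keep within 1.1 kcal/mol; among the 39 pairs with a called gap in the gas phase the order is the same in the conductor-like model of toluene for 37, the other way round for none and too close to call for 2; the count holds this pair too. Where a further pair of the class comes in, the gap in the conductor-like model of toluene is usually found within 1.1 kcal/mol of the gap in the gas phase; a single barrier is another matter: its median move, 1.4 kcal/mol, is at least twice the gap's, 0.7 kcal/mol; none of these numbers says how accurate the continuum model is. With 0.1 kcal/mol, the move of this pair's gap lies within the 1.1 kcal/mol that eight of ten keep; the order of the two holds, with the 2-methoxyphenyl member the lower in the gas phase as in the conductor-like model of toluene.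

How often such an estimate holds was counted on some computed cases of the class; for further cases it may hold less often.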